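`[BH3-:7][NH3+:5].C1COC(C[CH:4]=[O:8])O1`

Start with what sits on the atoms that have to react. B7 and N5 are bonded to each other, B7 carries H7 and two other hydrogens, and N5 carries H5 and two other hydrogens. C4 is an aldehyde carbon, double-bonded to O8, with one hydrogen of its own and a methylene group next door. That methylene group leads to a carbon in a ring. The ring has five atoms, two of them oxygens. Here is the whole step as drawn: `[BH3-:7][NH3+:5].C1COC(C[CH:4]=[O:8])O1>>[BH2:7][NH2:5].C1COC(C[CH2:4][OH:8])O1`. As drawn, from left to right, this step is a transfer of two hydrogens from an amine borane to a carbonyl group. Partner A is `[BH3-:7][NH3+:5]`, which bears N5, H7, B7 and H5, and partner B is `[O:8]=[CH:4]CC1OCCO1`, which bears C4 and O8.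

Reading the two sides against each other, H5-O8 and H7-C4 form, while H5-N5 and B7-H7 break. C4-O8 drops to a single bond. So H7 ends up on the carbon and H5 on the oxygen, and the ring comes through untouched. One note on terms before going on: the charges are IAO charges and the bond orders are of Wiberg's kind, in the IAO basis, at B3LYP-D3(BJ)/def2-SVP.

The forecaster reasoned that the ring stood too far from C4 to change the aldehyde, and it expected C4 to be a good place for a hydride to land. The forecaster reasoned that pulling two molecules into one tight ring would cost entropy, and it expected that cost to weigh on the barrier in free energy. The forecaster expected the hydride part of the move to be the more advanced of the two. It expected B7-H7 to be stretched and H7-C4 to be still long. The forecaster judged that B7-H7 would have moved a larger fraction of the way to its product value than H7-C4.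

Now the saddle point itself. The optimised structure has H5-O8 at 1.38 Å and H7-C4 at 1.36 Å and H5-N5 at 1.14 Å and B7-H7 at 1.38 Å at the transition state. Take B7-H7. The forecast of 1.40 Å for B7-H7 is 0.02 Å longer than the calculated value and counts as a hit. Over at carbon, the forecast of 1.45 Å for H7-C4 is 0.09 Å longer than the calculated value and counts as a hit. How far has each of these two bonds come? B7-H7 has made 50% of its change in bond order, and H7-C4 has made 47% of its change in bond order. The blind forecast that B7-H7 would be further along than H7-C4 at the transition state does not hold: at the transition state, B7-H7 and H7-C4 are about equally far along.

The other hydrogen, H5, travels between N5 and O8. Here H5-N5 has made 34% of its change in bond order at the transition state, and H5-O8 has made 34% of its change in bond order. At the transition state, H5-O8 and H5-N5 are about equally far along, and at the transition state, B7-H7 is further along than H5-N5. Stepping back, the four forming and breaking bonds have made 41% of their change in bond order on average at the transition state, and this is a central transition state. Between the heavy atoms, the saddle point has a bond order of 1.36 for C4-O8 at the transition state and a bond order of 0.93 for B7-N5. Along the path the bonds change in one stage.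

Which molecule gives up electrons on the way to the top? Partner A has given up 0.28 e of charge at the transition state, and partner B has taken up 0.28 e of charge at the transition state. On O8 the charge runs from -0.41 e on O8 at the reactant end of the path to -0.56 e on O8 at the transition state.

Now the price of the whole move. Unless something else is named, an energy here is a free energy (harmonic, 1 M) at ωB97M-V/def2-TZVP on geometries from B3LYP-D3(BJ)/def2-SVP in the gas phase, and a barrier is counted from the separated molecules. For this step the calculation gives a barrier in free energy (harmonic, 1 M) above the separated molecules at ωB97M-V/def2-TZVP//B3LYP-D3(BJ)/def2-SVP in the gas phase that comes to 13.5 kcal/mol. The blind forecast of 23.0 kcal/mol for the barrier in free energy (harmonic, 1 M) above the separated molecules at ωB97M-V/def2-TZVP//B3LYP-D3(BJ)/def2-SVP in the gas phase lies 9.5 kcal/mol over the calculated value. What does it cost to bend each partner into its shape at the saddle point? The electronic distortion energy of partner A at B3LYP-D3(BJ)/def2-SVP in the gas phase, 20.7 kcal/mol, is larger than that of partner B, 17.6 kcal/mol. Set against that cost stands an electronic interaction energy of -43.4 kcal/mol between the two distorted partners at the transition state at B3LYP-D3(BJ)/def2-SVP in the gas phase. On the orbitals, the gap from the HOMO of partner A to the LUMO of partner B at B3LYP-D3(BJ)/def2-SVP, 6.6 eV, is smaller than the gap from the HOMO of partner B to the LUMO of partner A at B3LYP-D3(BJ)/def2-SVP, 7.1 eV. Where does the step end? It closes with a -23.3 kcal/mol reaction energy in free energy (harmonic, 1 M) between the separate, relaxed molecules of the two sides at ωB97M-V/def2-TZVP//B3LYP-D3(BJ)/def2-SVP in the gas phase.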